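Which bonds are made and broken in the step `C[Si:7](C)(C)[N:4]1CC[C@@H](C(F)(F)F)[C:8]1=[O:9]>>C[Si:7](C)(C)[O:9][C:8]1=[N:4]CC[C@H]1C(F)(F)F`, and what does this step say for a further step of its class? Si7-O9 has to be made and Si7-N4 has to be broken. The step drawn here, read from left to right, is a 1,3-shift of a silyl group from nitrogen to oxygen.

The molecule on the left is a lactam, a five-membered ring of N4, two methylene carbons, a methine carbon and the carbonyl carbon C8. N4 is bonded to C8 inside the ring and carries Si7 as its third substituent, with no hydrogen on it. Si7 bears three methyl groups. O9 is the carbonyl oxygen on C8 and has no other partner. The methine carbon next to C8 bears a trifluoromethyl group and one hydrogen.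

The molecule on the right is a cyclic silyl imidate. O9 stands between C8 and Si7, and N4 has only its two ring neighbours as partners. N4-C8 rises to a double bond, and C8-O9 drops to a single bond. C8 has three partners on this side: N4, O9 and the carbon bearing the trifluoromethyl group.

By reaction energy is meant the difference between the reactant and the product, each at its lowest located minimum; the energies are electronic, in the gas phase; the two levels differ in how the energy is computed, not in the structures: the geometries are those of B3LYP-D3(BJ)/def2-SVP. For this step the calculation gives a reaction energy of 3.0 kcal/mol at M06-2X/def2-TZVP and of 3.6 kcal/mol at ωB97M-V/def2-TZVP; the shift is +0.6 kcal/mol. For this class (198 counted steps), the same change of level shifts the reaction energy by +0.9 kcal/mol in the median, by +0.5 kcal/mol to +1.4 kcal/mol in eight of ten; among those counted, this step lies inside that span. For a further step of this class, the estimate of the reaction energy at ωB97M-V/def2-TZVP is the value at M06-2X/def2-TZVP plus 0.9 kcal/mol, allowing 0.5 kcal/mol, that span's farthest reach from its median; what the margin covers is the shift's spread among the counted steps, not the error of either level. Worked on this step, 3.0 kcal/mol plus 0.9 kcal/mol makes 3.9 kcal/mol, where ωB97M-V/def2-TZVP gives 3.6 kcal/mol, 0.3 kcal/mol away, inside the margin.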